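In the reactant `[CH:5]#[C:8][C@@H:2]([O:6][CH:3]=[CH2:4])c1ccncc1`, the carbon C2 carries a pyridine ring, a hydrogen, the ethynyl group through C8, and the oxygen O6. O6 in turn bears the vinyl group made of C3 and C4. The terminal alkyne carbon C5 and the vinyl end C4 are the two atoms that must meet. In the product `[O:6]=[CH:3][CH2:4][CH:5]=[C:8]=[CH:2]c1ccncc1`, the new bond C4-C5 joins them and O6-C2 is lost. C3-O6 rises to a double bond, and C4-C3 drops to a single bond. C2-C8 rises to a double bond, and C8-C5, triple as drawn in the reactant, is a double bond as drawn in the product. The pyridine ring now stands on the allene at C2, and C3 with O6 forms an aldehyde group. The step drawn here, read from left to right, is a propargyl Claisen-type [3,3]-sigmatropic rearrangement to an allene.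

The saddle point and the minima on both sides were optimised at B3LYP-D3(BJ)/def2-SVP, and every other level named here is a single point on those geometries. At the saddle point, the reacting atoms form a ring of six atoms: C2, O6, C3, C4, C5 and C8. How high is the barrier on these geometries, and what does each further level give for the same saddle point? What reaction energy belongs to each level?

For this step, what follows is electronic energy at B3LYP-D3(BJ)/def2-SVP in the gas phase wherever nothing else is named, with each barrier counted from the reactant at its lowest located minimum. The optimised structures yield a barrier of 24.7 kcal/mol in electronic energy above the reactant at its lowest located minimum at B3LYP-D3(BJ)/def2-SVP in the gas phase. The first single point gives a barrier of 26.0 kcal/mol in electronic energy above the reactant at its lowest located minimum at B3LYP/def2-SVP//B3LYP-D3(BJ)/def2-SVP in the gas phase. The second comes to a barrier of 25.8 kcal/mol in electronic energy above the reactant at its lowest located minimum at PBE0-D3(BJ)/def2-TZVP//B3LYP-D3(BJ)/def2-SVP in the gas phase. The third has a barrier of 32.0 kcal/mol in electronic energy above the reactant at its lowest located minimum at ωB97X-D/def2-SVP//B3LYP-D3(BJ)/def2-SVP in the gas phase. The fourth arrives at a barrier of 30.3 kcal/mol in electronic energy above the reactant at its lowest located minimum at ωB97X-D/def2-TZVP//B3LYP-D3(BJ)/def2-SVP in the gas phase.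

Now the reaction energies, in the same sequence of levels. The rearrangement of `C#C[C@@H](OC=C)c1ccncc1` to `O=CCC=C=Cc1ccncc1` comes with a -30.4 kcal/mol reaction energy in electronic energy between the separate, relaxed molecules of the two sides at B3LYP-D3(BJ)/def2-SVP in the gas phase. The first single point assigns it a -31.0 kcal/mol reaction energy in electronic energy between the separate, relaxed molecules of the two sides at B3LYP/def2-SVP//B3LYP-D3(BJ)/def2-SVP in the gas phase. The second assigns a -30.1 kcal/mol reaction energy in electronic energy between the separate, relaxed molecules of the two sides at PBE0-D3(BJ)/def2-TZVP//B3LYP-D3(BJ)/def2-SVP in the gas phase. The third yields a -29.9 kcal/mol reaction energy in electronic energy between the separate, relaxed molecules of the two sides at ωB97X-D/def2-SVP//B3LYP-D3(BJ)/def2-SVP in the gas phase. The fourth yields a -28.6 kcal/mol reaction energy in electronic energy between the separate, relaxed molecules of the two sides at ωB97X-D/def2-TZVP//B3LYP-D3(BJ)/def2-SVP in the gas phase.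

How large is each shift of the barrier against the level of the geometry? The dispersion term comes first: at B3LYP-D3(BJ)/def2-SVP, in electronic energy, the D3(BJ) dispersion term lowers the barrier, counted from the reactant at its lowest located minimum, by 1.3 kcal/mol. For the second single point, going from B3LYP-D3(BJ)/def2-SVP to PBE0-D3(BJ)/def2-TZVP//B3LYP-D3(BJ)/def2-SVP, in electronic energy in the gas phase, raises the barrier, counted from the reactant at its lowest located minimum, by 1.1 kcal/mol. For the third, going from B3LYP-D3(BJ)/def2-SVP to ωB97X-D/def2-SVP//B3LYP-D3(BJ)/def2-SVP, in electronic energy in the gas phase, raises the barrier, counted from the reactant at its lowest located minimum, by 7.3 kcal/mol. For the fourth, going from B3LYP-D3(BJ)/def2-SVP to ωB97X-D/def2-TZVP//B3LYP-D3(BJ)/def2-SVP, in electronic energy in the gas phase, raises the barrier, counted from the reactant at its lowest located minimum, by 5.6 kcal/mol.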